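`COc1ccccc1[N+:1]([CH-:4][C:9](C)=[CH2:3])=[CH2:2]`

In the reactant, N1 carries a phenyl ring with a methoxy group ortho to the nitrogen, and it bears a formal positive charge. N1 is double-bonded to the methylene end C2 and singly bonded to C4, a carbon with one hydrogen and a formal negative charge. C4 is joined to C9, which holds a methyl group and a double bond to the methylene end C3. The step as drawn is `COc1ccccc1[N+:1]([CH-:4][C:9](C)=[CH2:3])=[CH2:2]>>COc1ccccc1[N:1]1[CH:4]=[C:9](C)[CH2:3][CH2:2]1`. The step drawn here, read from left to right, is a 1,5-electrocyclisation of a C-vinyl azomethine ylide.

One new bond is drawn: C2-C3 forms and closes the ring. Both of its atoms are methylene ends, with the aryl-bearing N1 next to C2 and the methyl-bearing C9 next to C3. No drawn bond breaks. The remaining changes lie in bonds that stay in place: N1-C2 drops to a single bond, C9-C3 drops to a single bond, and C4-C9 rises to a double bond. The product is neutral and its ring has five members.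

This leaves several open questions. How long is the new bond at the saddle point, and how far has each bond come there? Does charge shift on the two atoms that meet? How high is the barrier, and where does the step end?

Bond orders are Wiberg bond orders in the IAO basis and charges are IAO charges, at B3LYP-D3(BJ)/def2-SVP. The optimised saddle point has C2-C3 measuring 2.52 Å at the transition state, against C2-C3 measuring 1.55 Å at the product end of the path. Its electronic structure shows C2-C3 with a bond order of 0.42 at the transition state. C2-C3 has made 30% of its change in bond order. The other three bonds stand at N1-C2 with a bond order of 1.29, C9-C3 with a bond order of 1.44 and C4-C9 with a bond order of 1.46. The saddle point is early, and along the path the bonds change in one stage.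

Turning to the two atoms that meet, the calculation places a charge of -0.33 e on C2 at the reactant end of the path and a charge of -0.26 e on C2 at the transition state. Their partner atom has a charge of -0.37 e on C3 at the reactant end of the path and a charge of -0.36 e on C3 at the transition state.

What remains is the height of the climb. What follows is electronic energy at ωB97M-V/def2-TZVP on geometries from B3LYP-D3(BJ)/def2-SVP in the gas phase wherever nothing else is named, with each barrier counted from the reactant at its lowest located minimum. The calculation arrives at an 8.8 kcal/mol barrier at ωB97M-V/def2-TZVP//B3LYP-D3(BJ)/def2-SVP in the gas phase, in electronic energy, above the reactant at its lowest located minimum. A continuum medium enters next: going from the gas phase to the SMD (solvation model based on density) continuum model of acetonitrile at B3LYP-D3(BJ)/def2-SVP, in electronic energy, moves the barrier, counted from the reactant at its lowest located minimum, by 0.2 kcal/mol, which counts as about the same. For the whole step, the computed balance is a -48.1 kcal/mol reaction energy at ωB97M-V/def2-TZVP//B3LYP-D3(BJ)/def2-SVP in the gas phase, in electronic energy, between the reactant and the product, each at its lowest located minimum.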